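The bonds at stake can be read off the labelled drawing: `CC/[CH:5]=[CH:6]/C(=[OH+])[C:2](C(F)(F)F)=[CH2:4]>>CC[C@@H:5]1[CH2:4][C+:2](C(F)(F)F)C(O)=[CH:6]1`. C4-C5 forms, and no bond breaks. C4-C2 drops to a single bond, C6-C5 drops to a single bond, the protonated C=O drops to a single bond, and the bond from C6 to the carbonyl carbon rises to a double bond. C2 carries the trifluoromethyl group. The positive charge is drawn on the oxygen in the reactant and on C2 in the product, which holds a five-membered ring. The step drawn here, read from left to right, is a Nazarov cyclisation.

That settles what changes. The height of the climb remains open, and so does the meaning of "the barrier", since one saddle point can carry several numbers. Which kind of energy is quoted, from what zero, at which level and in which medium? Energies are given in electronic energy at ωB97M-V/def2-TZVP//B3LYP-D3(BJ)/def2-SVP in the gas phase, unless something else is named, and a barrier is counted from the reactant at its lowest located minimum. On that footing the calculation finds a 21.7 kcal/mol barrier in electronic energy above the reactant at its lowest located minimum at ωB97M-V/def2-TZVP//B3LYP-D3(BJ)/def2-SVP in the gas phase.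

Does this figure move once vibrations enter? The first kind to consider brings a 20.8 kcal/mol barrier in electronic energy with zero-point energy above the reactant at its lowest located minimum at ωB97M-V/def2-TZVP//B3LYP-D3(BJ)/def2-SVP in the gas phase. The next brings a 20.3 kcal/mol barrier in enthalpy above the reactant at its lowest located minimum at ωB97M-V/def2-TZVP//B3LYP-D3(BJ)/def2-SVP in the gas phase. Free energy comes then, at a 21.6 kcal/mol barrier in free energy (harmonic, 1 atm) above the reactant at its lowest located minimum at ωB97M-V/def2-TZVP//B3LYP-D3(BJ)/def2-SVP in the gas phase. The low modes get a separate treatment in a 21.4 kcal/mol barrier in free energy (low modes after Grimme, 1 atm) above the reactant at its lowest located minimum at ωB97M-V/def2-TZVP//B3LYP-D3(BJ)/def2-SVP in the gas phase.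

What about the standard state? The standard state of a free energy for a dissolved species is the reference concentration at which each species is taken to stand. That choice brings a 21.6 kcal/mol barrier in free energy (harmonic, 1 M) above the reactant at its lowest located minimum at ωB97M-V/def2-TZVP//B3LYP-D3(BJ)/def2-SVP in the gas phase. With the low modes treated separately, the calculation has a 21.4 kcal/mol barrier in free energy (low modes after Grimme, 1 M) above the reactant at its lowest located minimum at ωB97M-V/def2-TZVP//B3LYP-D3(BJ)/def2-SVP in the gas phase.

Does the figure depend on the functional and basis set while the structures stay fixed? The same saddle point and minima go through several levels: the barrier in electronic energy above the reactant at its lowest located minimum in the gas phase, always with the saddle point and the minima on both sides as optimised at B3LYP-D3(BJ)/def2-SVP, comes to 23.2 kcal/mol at B3LYP-D3(BJ)/def2-SVP, 24.9 kcal/mol at B3LYP/6-31G(d), 19.9 kcal/mol at PBE0-D3(BJ)/def2-SVP, 21.5 kcal/mol at ωB97X-D/def2-TZVP and 21.7 kcal/mol at ωB97M-V/def2-TZVP. Each of these can also be set against the level of the geometries. Taking them in turn, going from B3LYP-D3(BJ)/def2-SVP to B3LYP/6-31G(d)//B3LYP-D3(BJ)/def2-SVP, in electronic energy in the gas phase, raises the barrier, counted from the reactant at its lowest located minimum, by 1.7 kcal/mol. Next, going from B3LYP-D3(BJ)/def2-SVP to PBE0-D3(BJ)/def2-SVP//B3LYP-D3(BJ)/def2-SVP, in electronic energy in the gas phase, lowers the barrier, counted from the reactant at its lowest located minimum, by 3.3 kcal/mol. Then, going from B3LYP-D3(BJ)/def2-SVP to ωB97X-D/def2-TZVP//B3LYP-D3(BJ)/def2-SVP, in electronic energy in the gas phase, lowers the barrier, counted from the reactant at its lowest located minimum, by 1.7 kcal/mol.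

Does a continuum around the charged species change the climb? Two models of each of two media address that. For the first medium, going from the gas phase to a conductor-like polarizable continuum model of acetonitrile at B3LYP-D3(BJ)/def2-SVP, in electronic energy, lowers the barrier, counted from the reactant at its lowest located minimum, by 4.1 kcal/mol, and going from the gas phase to the SMD (solvation model based on density) continuum model of acetonitrile at B3LYP-D3(BJ)/def2-SVP, in electronic energy, lowers the barrier, counted from the reactant at its lowest located minimum, by 5.7 kcal/mol. For the second medium, going from the gas phase to a conductor-like polarizable continuum model of toluene at B3LYP-D3(BJ)/def2-SVP, in electronic energy, lowers the barrier, counted from the reactant at its lowest located minimum, by 2.4 kcal/mol, and going from the gas phase to the SMD (solvation model based on density) continuum model of toluene at B3LYP-D3(BJ)/def2-SVP, in electronic energy, lowers the barrier, counted from the reactant at its lowest located minimum, by 2.9 kcal/mol.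

Where does the step lead once the ring has closed? The step has a reaction energy in electronic energy between the minima at the two ends of the path at B3LYP-D3(BJ)/def2-SVP in the gas phase that comes to 5.0 kcal/mol. The step has a reaction energy in electronic energy between the minima at the two ends of the path at ωB97M-V/def2-TZVP//B3LYP-D3(BJ)/def2-SVP in the gas phase that comes to 3.9 kcal/mol.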